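We begin with the groups on the reacting atoms, in the reaction as drawn: `C[C:6]1=[CH:4]C[CH:8]=[CH:5]1.CCOC(=O)[C:9]#[CH:2]>>CCOC(=O)[C:9]1=[CH:2][C@@H:4]2C[C@H:8]1[CH:5]=[C:6]2C`. On the five-membered ring, a methyl group sits on C6, and C6 is bonded to both C4 and C5. A methylene carbon links C4 and C8, and each of those two carbons carries a hydrogen. On the alkyne, the ester group sits on C9, while C2 carries a hydrogen. Two bonds form, C4-C2 and C8-C9. C4-C6 drops to a single bond, and so does C5-C8. C6-C5 rises to a double bond. C2-C9 is drawn triple on the left and double on the right.

As drawn, from left to right, this step is a Diels-Alder reaction with an alkyne as the dienophile.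

Turning an acyl group about its bond to the alkyne carbon can give more than one saddle point, and only one of them is given here, so its barrier is not shown to be the lowest; in a check of twelve reactions of ester and ketone alkynes (b3lyp-d3bj with def2-svp, three starts each, one group turned) two or three were found, the next about as high as the lowest on ten.

Now let us follow the reasoning of a forecaster who had the structures alone. The forecaster reasoned that the ester group on C9 would lower the empty orbital of the alkyne. It reasoned that C2 would be the electrophilic end of the triple bond. The forecaster thought that the methyl group on C6 would push electron density toward the diene termini. It judged that these effects would narrow the orbital gap. The forecaster expected the ring to spare the diene a penalty on the way to the transition geometry. It concluded that all of this should help the barrier. For the reaction energy, the forecaster reasoned that new sigma bonds would release energy in place of pi bonds. It expected an alkyne to release more than an alkene would. It expected the bicyclic framework to temper this.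

How high is the saddle point? What follows is electronic energy at ωB97M-V/def2-TZVP on geometries from B3LYP-D3(BJ)/def2-SVP in the gas phase, with each barrier counted from the separated molecules, wherever nothing else is named. The calculation places the step at a barrier that comes to 15.6 kcal/mol above the separated molecules, in electronic energy at ωB97M-V/def2-TZVP//B3LYP-D3(BJ)/def2-SVP in the gas phase. As to that height, the blind forecast of 16.0 kcal/mol for the barrier in electronic energy above the separated molecules at ωB97M-V/def2-TZVP//B3LYP-D3(BJ)/def2-SVP in the gas phase proved 0.4 kcal/mol too high, which counts as a hit.

Now we walk through the kinds of energy, starting from that bare electronic value. Zero-point energy is the vibrational energy that a molecule keeps even at absolute zero. Next on the board comes a barrier that comes to 16.6 kcal/mol above the separated molecules, in electronic energy with zero-point energy at ωB97M-V/def2-TZVP//B3LYP-D3(BJ)/def2-SVP in the gas phase. Enthalpy gives a barrier that comes to 16.3 kcal/mol above the separated molecules, in enthalpy at ωB97M-V/def2-TZVP//B3LYP-D3(BJ)/def2-SVP in the gas phase. Turning to the harmonic treatment, we write down a barrier that comes to 28.4 kcal/mol above the separated molecules, in free energy (harmonic, 1 atm) at ωB97M-V/def2-TZVP//B3LYP-D3(BJ)/def2-SVP in the gas phase. The low modes after Grimme give a barrier that comes to 29.8 kcal/mol above the separated molecules, in free energy (low modes after Grimme, 1 atm) at ωB97M-V/def2-TZVP//B3LYP-D3(BJ)/def2-SVP in the gas phase. Changing the standard state, we reach a barrier that comes to 26.6 kcal/mol above the separated molecules, in free energy (harmonic, 1 M) at ωB97M-V/def2-TZVP//B3LYP-D3(BJ)/def2-SVP in the gas phase. The same change with the low modes after Grimme gives a barrier that comes to 27.9 kcal/mol above the separated molecules, in free energy (low modes after Grimme, 1 M) at ωB97M-V/def2-TZVP//B3LYP-D3(BJ)/def2-SVP in the gas phase.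

We keep the structures and change the method. Level after level on the same structures (the saddle point and the minima on both sides, from B3LYP-D3(BJ)/def2-SVP), the barrier in electronic energy above the separated molecules in the gas phase reads 9.5 kcal/mol at B3LYP-D3(BJ)/def2-SVP, 16.4 kcal/mol at B3LYP/6-31G(d), 9.3 kcal/mol at PBE0-D3(BJ)/def2-TZVP, 16.7 kcal/mol at ωB97X-D/def2-TZVP and 15.6 kcal/mol at ωB97M-V/def2-TZVP. We then take the shifts one at a time. With B3LYP-D3(BJ)/def2-SVP as the reference, B3LYP/6-31G(d)//B3LYP-D3(BJ)/def2-SVP gives a barrier, counted from the separated molecules, that is 6.9 kcal/mol higher, in electronic energy in the gas phase. Next, with B3LYP-D3(BJ)/def2-SVP as the reference, PBE0-D3(BJ)/def2-TZVP//B3LYP-D3(BJ)/def2-SVP moves the barrier, counted from the separated molecules, by no more than 0.2 kcal/mol, in electronic energy in the gas phase: the two values count as about the same. Then, with B3LYP-D3(BJ)/def2-SVP as the reference, ωB97X-D/def2-TZVP//B3LYP-D3(BJ)/def2-SVP gives a barrier, counted from the separated molecules, that is 7.2 kcal/mol higher, in electronic energy in the gas phase.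

One more look at the barrier remains. For acetonitrile, at B3LYP-D3(BJ)/def2-SVP, in electronic energy, a conductor-like polarizable continuum model of acetonitrile in place of the gas phase moves the barrier, counted from the separated molecules, by 0.2 kcal/mol: the two values count as about the same. In the second treatment of acetonitrile, at B3LYP-D3(BJ)/def2-SVP, in electronic energy, the SMD (solvation model based on density) continuum model of acetonitrile in place of the gas phase moves the barrier, counted from the separated molecules, by 0.2 kcal/mol: the two values count as about the same. For toluene, at B3LYP-D3(BJ)/def2-SVP, in electronic energy, a conductor-like polarizable continuum model of toluene in place of the gas phase moves the barrier, counted from the separated molecules, by 0.0 kcal/mol: the two values count as about the same. In the second treatment of toluene, at B3LYP-D3(BJ)/def2-SVP, in electronic energy, the SMD (solvation model based on density) continuum model of toluene in place of the gas phase moves the barrier, counted from the separated molecules, by 0.5 kcal/mol: the two values count as about the same.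

Where does the step lead? The path shows a reaction energy of -37.7 kcal/mol between the minima at the two ends of the path, in electronic energy at B3LYP-D3(BJ)/def2-SVP in the gas phase. The next line reads as a reaction energy of -38.7 kcal/mol between the minima at the two ends of the path, in electronic energy at ωB97M-V/def2-TZVP//B3LYP-D3(BJ)/def2-SVP in the gas phase. The two sides show a reaction energy of -43.3 kcal/mol between the separate, relaxed molecules of the two sides, in electronic energy at ωB97M-V/def2-TZVP//B3LYP-D3(BJ)/def2-SVP in the gas phase. The blind forecast of -42.0 kcal/mol for the reaction energy in electronic energy between the separate, relaxed molecules of the two sides at ωB97M-V/def2-TZVP//B3LYP-D3(BJ)/def2-SVP in the gas phase proved 1.3 kcal/mol too high, which counts as a hit.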